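How high is the barrier for this diazo ester and alkyne step, and how much does that number depend on the calculation behind it?

Let's begin with the groups at the reacting atoms, which can be read off the drawn reaction, `COC(=O)[CH:6]=[N+:1]=[N-:3].C1COC([C:2]#[CH:4])O1>>COC(=O)[C@@H:6]1[N:1]=[N:3][C:2](C2OCCO2)=[CH:4]1`. In the diazo ester, C6 carries one hydrogen and the methyl ester group and is double-bonded to N1, which is double-bonded in turn to the terminal N3. N1 bears a formal positive charge and N3 a formal negative charge. The alkyne is terminal: C4 carries a hydrogen, and C2 carries the dioxolane ring, attached through the ring carbon that stands between its two oxygens.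

As drawn, from left to right, this step is a 1,3-dipolar cycloaddition of a diazo compound to an alkyne.

Now follow the bonds. C6-C4 forms, joining the ester-bearing carbon to the terminal alkyne carbon, and N3-C2 forms, joining the terminal nitrogen to the carbon with the dioxolane ring. C6-N1 drops to a single bond, and C4-C2 drops to a double bond. The new ring in the product has five atoms: C6, N1, N3, C2 and C4. N1 and N3 carry no formal charge there, and C6 is now a saturated stereocentre bearing its hydrogen and the ester group.

Both barriers are electronic energies in the gas phase, counted from the complex of the two partners, on geometries from B3LYP-D3(BJ)/def2-SVP. 21.5 kcal/mol at B3LYP-D3(BJ)/def2-SVP, 21.4 kcal/mol at B3LYP-D3(BJ)/def2-TZVP: this step's barrier moves by -0.1 kcal/mol between the two. In its class 54 steps are computed alike, median move +0.7 kcal/mol; eight of ten of those steps lie between 0.0 kcal/mol and +1.2 kcal/mol: this step lies under the lower end of that span. The barrier at B3LYP-D3(BJ)/def2-TZVP of a next step computed alike is estimated by its barrier at B3LYP-D3(BJ)/def2-SVP with the class's median added, give or take 0.7 kcal/mol: for eight of ten or more of the counted steps the allowance was enough. This step's own barriers, 21.5 kcal/mol at B3LYP-D3(BJ)/def2-SVP and 21.4 kcal/mol at B3LYP-D3(BJ)/def2-TZVP, differ by 0.1 kcal/mol; the sum with the median is 22.2 kcal/mol, 0.8 kcal/mol the distance left: outside the allowance; on this step the median added makes the miss larger, not smaller. None of the 54 steps counted is this step.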